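The diene `C[C:1](=[CH2:8])[C:2](F)=[CH2:4]` carries a fluorine on C2 and a methyl group on C1, and the aldehyde `FC[CH:3]=[O:7]` carries a fluoromethyl group on its carbonyl carbon C3. The four members share this frame and differ in the group on C2: fluoro in `C=C(C)C(=C)F`, methoxycarbonyl in `C=C(C)C(=C)C(=O)OC`, methoxy in `C=C(C)C(=C)OC` and chloro in `C=C(C)C(=C)Cl`. The reaction of the fluoro member is drawn as `C[C:1](=[CH2:8])[C:2](F)=[CH2:4].FC[CH:3]=[O:7]>>C[C:1]1=[C:2](F)[CH2:4][O:7][C@@H:3](CF)[CH2:8]1`. Two bonds form, C8-C3 and C4-O7, and they close a six-membered ring made of C1, C2, C4, O7, C3 and C8. Within that ring C1-C2 rises to a double bond, while C8-C1, C2-C4 and C3-O7 each drop to a single bond. C2 is bonded directly to C4, the methylene end that takes up O7, and it reaches C8, the methylene end that takes up C3, through C1. As drawn, the members fall into three kinds by the atom attached to C2: a halogen in the fluoro and chloro members, an oxygen in the methoxy member, and the carbonyl carbon of an ester group in the methoxycarbonyl member.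

From the structures the forecaster reasoned that the aldehyde would act as the electron-poor partner and that the barrier should follow the donating or withdrawing character of the group on C2. The forecaster expected that the methoxy member would have the lowest barrier, because a strong donor should make the diene most nucleophilic. The forecaster judged that the halogen members would come next and that chloro would stand below fluoro, because the inductive pull of fluorine should largely cancel its donation. The forecaster expected that the methoxycarbonyl member would have the highest barrier, because a strong acceptor should drain density from C4.

Unless something else is named, an energy here is an electronic energy at ωB97M-V/def2-TZVP on geometries from B3LYP-D3(BJ)/def2-SVP in the gas phase and a barrier is counted from the separated molecules. Each member's transition state is the exo one; the endo paths are not compared here. For the four barriers, the blind forecast that the barriers would rise in the order the methoxy member, the chloro member, the fluoro member and the methoxycarbonyl member does not hold: in rising order of the barrier in electronic energy above the separated molecules at ωB97M-V/def2-TZVP//B3LYP-D3(BJ)/def2-SVP in the gas phase: the methoxycarbonyl member, 19.1 kcal/mol; the chloro member, 23.4 kcal/mol; the fluoro member, 25.6 kcal/mol, and the methoxy member, 26.1 kcal/mol, about the same. The series spans a range of 7.0 kcal/mol between the lowest and the highest value of the barrier in electronic energy above the separated molecules at ωB97M-V/def2-TZVP//B3LYP-D3(BJ)/def2-SVP in the gas phase in the series.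

Which other quantity changes along with the barrier from member to member? The first candidate compares products with reactants, in rising order of the reaction energy in electronic energy between the separate, relaxed molecules of the two sides at ωB97M-V/def2-TZVP//B3LYP-D3(BJ)/def2-SVP in the gas phase: the methoxycarbonyl member, -34.5 kcal/mol; the chloro member, -32.2 kcal/mol; the fluoro member, -29.1 kcal/mol; the methoxy member, -25.7 kcal/mol. Among the four members, in every pair that differs in both, the lower barrier in electronic energy above the separated molecules at ωB97M-V/def2-TZVP//B3LYP-D3(BJ)/def2-SVP in the gas phase goes with the lower reaction energy between the separate, relaxed molecules of the two sides. Bond orders are Wiberg bond orders in the IAO basis and charges are IAO charges, at B3LYP-D3(BJ)/def2-SVP. For C4, the methylene end bonded to C2, the members stand in rising order of the charge on C4 at the transition state: the methoxy member, -0.22 e; the fluoro member, -0.18 e; the chloro member, -0.15 e; the methoxycarbonyl member, -0.11 e. Among the four members, in every pair that differs in both, the lower barrier in electronic energy above the separated molecules at ωB97M-V/def2-TZVP//B3LYP-D3(BJ)/def2-SVP in the gas phase goes with the less negative charge on C4 at the transition state. How far has C8-C3 come at the transition state? C8-C3 has made 53% of its change in bond order at the transition state of the methoxy member and C8-C3 has made 50% of its change in bond order at the transition state of the fluoro member. C8-C3 has made 47% of its change in bond order at the transition state of the chloro member and C8-C3 has made 42% of its change in bond order at the transition state of the methoxycarbonyl member. Among the four members, in every pair that differs in both, the lower barrier in electronic energy above the separated molecules at ωB97M-V/def2-TZVP//B3LYP-D3(BJ)/def2-SVP in the gas phase goes with the smaller share of its change in bond order that C8-C3 has made at the transition state; in two further pairs the barrier differs though that share does not. The other new bond is C4-O7. At the transition state of the methoxy member, C4-O7 is less advanced than C8-C3, and at the transition state of the fluoro member, C8-C3 is further along than C4-O7. Of the saddle points themselves, the transition state of the methoxycarbonyl member is early. For the remaining three, the transition state of the methoxy member is central, the transition state of the chloro member is central and the transition state of the fluoro member is central.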